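Exam question: in `O=[CH:2][C@:9]1([CH3:3])CO1>>C1O[C:9]1=[CH2:3].O=[CH2:2]`, which bonds change between which atoms, and what barrier does the step carry? The steps of one class all share one pattern of changing bonds between the same elements; in this step a carbon-hydrogen bond forms, a carbon-carbon bond breaks, a carbon-hydrogen bond breaks and a carbon-carbon single bond becomes a double bond; the members are steps that start from one molecule, taken from two public data sets and computed anew. Of a structure only the changing bonds, and which of them have an atom in common, decide on membership; 10 non-hydrogen atoms is the largest member's size. C2-H3 has to be made, C3-H3 and C9-C2 have to be broken, and C3-C9 rises to a double bond. The reactant `[CH3:3][C@@:9]1([CH:2]=O)CO1` is a single molecule, an oxirane: its three-membered ring holds C9, a methylene carbon and an oxygen. C9 bears no hydrogen; its four bonds run to the ring oxygen, the ring methylene carbon, C3 and C2. C3 is a methyl carbon with three hydrogens, H3 among them. C2 is the carbon of an aldehyde group: it is double-bonded to an oxygen and bears one hydrogen. C2 and C3 are both bonded to C9, so the carbon that takes H3 and the carbon that gives it up are attached to one and the same atom. At the saddle point C2, H3, C3 and C9 form a ring of four atoms. Two molecules come out: `[CH2:3]=[C:9]1CO1`, methyleneoxirane, where C9 now carries C3 as a methylene end on the new double bond, and `[CH2:2]=O`, formaldehyde, where C2 bears its oxygen and two hydrogens, the former H3 being the new one. The two barriers told here count from the minimum at the reactant end of the path; in this class one molecule passes through the saddle point; all at B3LYP-D3(BJ)/def2-SVP, geometries and harmonic frequencies too, as an ideal gas at 298.15 K and 1 atm. To reach a free energy of activation the electronic barrier is corrected for zero-point energy, for thermal enthalpy and, through minus the temperature times its change, for entropy. In electronic energy the barrier is 92.0 kcal/mol, in free energy 88.6 kcal/mol: this step's correction comes to -3.4 kcal/mol. 270 of this class's steps give a median correction of -3.1 kcal/mol; their middle four fifths span -6.1 kcal/mol to -2.0 kcal/mol; the step told here lies inside that range. To estimate a further step of this class, take 3.1 kcal/mol off its electronic barrier and expect to be within 3.0 kcal/mol, as for at least four in five counted steps. On this step the rule predicts 88.9 kcal/mol, the calculation finds 88.6 kcal/mol, 0.3 kcal/mol away, inside the margin.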